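Start at the reactant end of the path, before any bond has started to change, and read the drawing: `N#CC[N:9]=[N+:6]=[N-:8].CO[C:5]#[C:7]C>>CO[c:5]1[n:8][n:6][n:9](CC#N)[c:7]1C`. The step drawn here, read from left to right, is a 1,3-dipolar cycloaddition of an azide to an alkyne.

On the left stand two small molecules. The azide is `N#CC[N:9]=[N+:6]=[N-:8]`, a chain of three nitrogens running N9, N6, N8. N9 carries a methylene group, and that methylene carries a cyano group. N6, the middle nitrogen, is drawn with the plus charge, and N8, the open end of the chain, is drawn with the minus charge and carries no group at all. The alkyne is `C[C:7]#[C:5]OC`. Its triple bond runs between C5 and C7. C5 carries a methoxy group, bonded through the oxygen, and C7 carries a methyl group. The two alkyne carbons differ, and the two ends of the azide differ, so the drawing has to tell us which atom meets which.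

The product tells us that: `CO[c:5]1[n:8][n:6][n:9](CC#N)[c:7]1C`. It is a triazole, a five-membered ring of three nitrogens and two carbons. Walking round it from the methoxy carbon gives C5, N8, N6, N9, C7, and back to C5. Two new bonds make that ring. N9-C7 forms, joining the nitrogen that bears the methylene to the carbon that bears the methyl group. N8-C5 forms, joining the open end of the azide to the carbon that bears the methoxy group. No bond is marked as breaking: every link on the left is still there on the right. Three of those links do change in kind. N9-N6 and N6-N8, drawn double in the azide, and C7-C5, drawn triple in the alkyne, all end up as aromatic bonds of the ring.

All three groups stay where they started. In the product the methoxy group stands on C5, the methyl group on C7, and the methylene with its cyano group on N9, so these three stand on neighbouring ring atoms, while N6 and N8 carry nothing. The cyano group stays as drawn on both sides.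

How far have the two new bonds come when the path reaches its top?

Energies are electronic, at B3LYP-D3(BJ)/def2-SVP in the gas phase, counted from the complex of the two partners; how far a bond has come means the share made of its change in Wiberg bond order between the path's two ends. 23.8 kcal/mol is the barrier, -74.3 kcal/mol the reaction energy. The saddle point has N9-C7 at 2.27 Å (bond order 0.23) and N8-C5 at 2.26 Å (bond order 0.26). At the saddle point the two forming bonds have come 19% of their way on the mean; its class, 145 steps computed alike, has a median of 22%, with eight of ten from 21% to 24%: this step lies under the lower end of that span. These steps split at their median reaction energy, -66.6 kcal/mol: the more downhill half has its saddle points at a median of 21%, the other half at 22%: within a point of each other: in this class the two halves do not part; this step is of the more downhill half. Its class beside two others computed alike, in the order of their median reaction energies; each gives that median and the median of how far the bonds have come at the saddle points: this step's class, 145 steps: -66.6 kcal/mol, 22%; a 1,3-dipolar cycloaddition of a diazo compound to an alkene, 657 steps: -23.3 kcal/mol, 34%; an electrocyclic ring opening of a cyclobutene, 210 steps: -9.5 kcal/mol, 45%. A next step of this step's class has 2 points to allow for around the class's median: eight of ten or more of its steps keep within that. At the more reliable ωB97M-V/def2-TZVP the median reaction energy for the 1,3-dipolar cycloaddition of a diazo compound to an alkene would be about -31 kcal/mol in place of -23.3 kcal/mol.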